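In the azide `C[Si](C)(C)[N:6]=[N+:9]=[N-:2]`, a trimethylsilyl group sits on N6, one end of the nitrogen chain; N9 stands in the middle with a formal positive charge, and N2 at the other end carries a formal negative charge and no substituent. In the alkene `O=C(C(F)(F)F)[CH:7]=[CH2:1]`, C7 bears one hydrogen and a carbonyl group whose carbon also holds a trifluoromethyl group, while C1 is the unsubstituted methylene end of the double bond C7-C1. The step as a whole is drawn as `C[Si](C)(C)[N:6]=[N+:9]=[N-:2].O=C(C(F)(F)F)[CH:7]=[CH2:1]>>C[Si](C)(C)[N:6]1[N:9]=[N:2][CH2:1][C@H:7]1C(=O)C(F)(F)F`. As drawn, from left to right, this step is a 1,3-dipolar cycloaddition of an azide to an alkene. Two bonds form: N6-C7 joins the silylated nitrogen to the carbon next to the carbonyl group, and N2-C1 joins the unsubstituted nitrogen end to the methylene carbon. C7-C1 drops to a single bond, and N6-N9 drops to a single bond as well. The product `C[Si](C)(C)[N:6]1[N:9]=[N:2][CH2:1][C@H:7]1C(=O)C(F)(F)F` holds a five-membered ring of three nitrogens and two carbons. Read around it, the ring runs N6, N9, N2, C1, C7 and back to N6; the trimethylsilyl group stays on N6, the carbonyl group stays on C7, and N9 and N2 are drawn joined by a double bond. Energies and bond orders now enter the account. The setting, unless another is named: electronic energy, B3LYP-D3(BJ)/def2-SVP, the gas phase, with a barrier measured from the complex of the two partners. Bond orders are Wiberg bond orders in the IAO basis and charges are IAO charges. The path runs in one stage. The atoms to watch are N6 and C7 on one side, N2 and C1 on the other. In the calculation, 23% of the way along the stretch of the path in which the bonds change, the electronic energy at B3LYP-D3(BJ)/def2-SVP in the gas phase lies 12.9 kcal/mol above the complex of the two partners; N6-C7 measures 2.38 Å (bond order 0.11), N2-C1 measures 2.28 Å (0.17). Where does the transition state lie? 51% of the stretch of the path in which the bonds change lies before the transition state. How far have the two forming bonds come there? At the transition state the two forming bonds stand, on average, at 42% of their change in bond order; under 40% counts as early and over 60% as late, so it is central; the per cent of the stretch measures something else, the place on the way. The optimised structure at that saddle point has the reacting atoms in a ring of five atoms, and the carbonyl group on C7 is s-trans, with its oxygen on the side of its bond to C7 away from the double bond C7-C1. How high is the barrier? The calculation finds a barrier that comes to 19.8 kcal/mol above the complex of the two partners, in electronic energy at B3LYP-D3(BJ)/def2-SVP in the gas phase. Beside it stands a barrier that comes to 23.6 kcal/mol above the complex of the two partners, in electronic energy at ωB97M-V/def2-TZVP//B3LYP-D3(BJ)/def2-SVP in the gas phase. The distances N6-C7 and N2-C1 come up once more. Along the path, 51% of the way along the stretch of the path in which the bonds change, the electronic energy at B3LYP-D3(BJ)/def2-SVP in the gas phase lies 19.8 kcal/mol above the complex of the two partners; N6-C7 measures 2.14 Å (bond order 0.34), N2-C1 measures 1.94 Å (0.50). The point at 51% of that stretch is not the path's end: its energy stands 29.6 kcal/mol above the minimum at the product end of the path. The step as a whole has, as computed, a reaction energy of -9.8 kcal/mol between the minima at the two ends of the path, in electronic energy at B3LYP-D3(BJ)/def2-SVP in the gas phase.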